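Let us begin with what sits where in `CNC(=O)[c:6]1cc[c:9]([O:10][CH2:4]/[CH:7]=[CH:2]/C)[cH:8][cH:5]1>>CNC(=O)[C:6]1=[CH:5][C@@H:8]([C@@H:2](C)[CH:7]=[CH2:4])[C:9](=[O:10])C=C1`. O10 is an ether oxygen on the ring carbon C9, and its other neighbour is the methylene carbon C4. C4 is joined to C7, C7 is double-bonded to C2, and C2 carries a methyl group. C8 is a ring carbon next to C9 and bears one hydrogen. C6, across the ring from C9, carries an amide group whose nitrogen bears a methyl group. Reading the two sides against each other, C8-C2 forms and O10-C4 breaks; C9-O10 rises to a double bond, C4-C7 rises to a double bond, and C7-C2 drops to a single bond.

The step drawn here, read from left to right, is a Claisen-type [3,3]-sigmatropic rearrangement of an allyl vinyl or allyl aryl ether, sulfide or amine.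

The forecaster reasoned that the benzene ring would be given up in this step, and that this would raise the barrier. It expected the new carbonyl at C9 and the conjugated dienone to recover a fair part of that energy. The methyl group on C2 and the amide group on C6 should each add a small further cost. The forecaster reasoned that O10-C4 would change before C8-C2 because O10 would gain carbonyl character. The forecaster judged that the transition state would sit central, since the reaction would cost some energy and still form a strong carbonyl. The forecaster pictured both changes in one continuous stage through a single transition state.

We now walk along the path. Here the level is B3LYP-D3(BJ)/def2-SVP in the gas phase, energies are told in electronic energy and a barrier is measured from the minimum at the reactant end of the path, save where something else is named. This step's numbers are for its boat transition state. The bond orders are of Wiberg's kind, in the IAO basis.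

Let us put a finger on C8-C2 and O10-C4: 50% into the stretch of the path in which the bonds change, the electronic energy at B3LYP-D3(BJ)/def2-SVP in the gas phase stands at 34.7 kcal/mol above the minimum at the reactant end of the path; C8-C2 is 2.42 Å long (bond order 0.23), O10-C4 is 2.27 Å long (0.24).

Where does the transition state lie? 59% of the stretch of the path in which the bonds change lies before the transition state.

The climb to that saddle point comes out as a barrier of 42.3 kcal/mol at ωB97M-V/def2-TZVP//B3LYP-D3(BJ)/def2-SVP in the gas phase, in electronic energy, above the minimum at the reactant end of the path, beside a barrier of 35.3 kcal/mol at B3LYP-D3(BJ)/def2-SVP in the gas phase, in electronic energy, above the minimum at the reactant end of the path. The blind forecast of 35.0 kcal/mol for the barrier in electronic energy above the minimum at the reactant end of the path at B3LYP-D3(BJ)/def2-SVP in the gas phase was 0.3 kcal/mol too low, which counts as a hit.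

How far have the two bonds come at that point? The blind forecast that the transition state would be central holds: the two forming and breaking bonds have made 60% of their change in bond order at the transition state, on average: by that measure (under 40% early, over 60% late) it is central; where it lies on the way, in per cent of the stretch, is another measure.

Do C8-C2 and O10-C4 change together or one after the other? O10-C4 has made half of its change by 31% of the stretch of the path in which the bonds change, and C8-C2 has made half of its change by 69% of that stretch. At the transition state, O10-C4 is further along than C8-C2. The blind forecast that O10-C4 would change before C8-C2 along the path holds: along the path C8-C2 lags behind O10-C4.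

How many stages does the path have? The forecast that the path would run in one stage holds: the path has a single stage.

We look once more at C8-C2 and O10-C4: 97% into the stretch of the path in which the bonds change, the electronic energy at B3LYP-D3(BJ)/def2-SVP in the gas phase stands at 26.0 kcal/mol above the minimum at the reactant end of the path; C8-C2 is 1.69 Å long (bond order 0.83), O10-C4 is 2.69 Å long (0.02).

At 97% of that stretch the path is not yet at its end: the energy there lies 10.7 kcal/mol above the minimum at the product end of the path. The calculation gives a 15.3 kcal/mol reaction energy at B3LYP-D3(BJ)/def2-SVP in the gas phase, in electronic energy, between the minima at the two ends of the path.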